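Bonds to track in `CC(=O)OC[N+:9]([BH-:3](C)C)=[C:6](C)C>>CC(=O)OC[N:9]([B:3](C)C)[CH:6](C)C`: H3-C6 forms, and B3-H3 breaks. The step drawn here, read from left to right, is a hydride shift from boron to carbon in the Lewis adduct of a borane and an imine. The step starts from the Lewis adduct of the borane and the imine, and the B-N bond stays; the saddle point and the path are computed here for that adduct alone, in the gas phase. The reactant `C[BH-:3](C)[N+:9](COC(C)=O)=[C:6](C)C` carries a formal plus charge on N9 and a formal minus charge on B3. B3 has four bonds: to two methyl groups, to H3 and to N9. N9 is double-bonded to C6 and also carries an acetoxymethyl group through its methylene carbon. C6 bears two methyl groups and no hydrogen. H3 passes from B3 to C6, and C6-N9 drops to a single bond. The product `C[B:3](C)[N:9](COC(C)=O)[CH:6](C)C` is an aminoborane with no formal charges. Its B3 has three bonds, to two methyl groups and to N9. Its N9 has three single bonds, to B3, to C6 and to the methylene carbon of the acetoxymethyl group. Its C6 carries two methyl groups, the former H3 and N9, an isopropyl group on nitrogen. Every barrier is taken from the reactant at its lowest located minimum; every barrier here is an electronic energy at B3LYP-D3(BJ)/def2-SVP; the geometries are those optimised in the gas phase, and a solvent model enters by single-point energies on them. This step's barrier is 22.7 kcal/mol in the gas phase and 25.4 kcal/mol in a conductor-like polarizable continuum model of acetonitrile; the shift with the change of medium is +2.7 kcal/mol. Among the steps counted for the class, 108 in all, the median of the shifts is +2.7 kcal/mol, and +1.9 kcal/mol to +3.3 kcal/mol is the span of eight in ten; this step is one of the counted; it lies within that span. If a further step of this class is in question, add 2.7 kcal/mol to the value in the gas phase, and the result estimates that step's barrier in the conductor-like model of acetonitrile, the margin being 0.8 kcal/mol, the farthest that the span runs from its median; the margin takes up the spread of the shift: how near a continuum model comes to a real solvent is another matter. Put to this step, the rule gives 22.7 kcal/mol plus 2.7 kcal/mol, or 25.4 kcal/mol: to the tenth the barrier computed in the conductor-like model of acetonitrile; without the 2.7 kcal/mol of the rule the gap is 2.7 kcal/mol.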